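Exam question: for the addition of `C/[CH:8]=[S+:9]/[O-:1]` to `[CH2:5]=[CH:2]OC`, how high is the barrier, and how far does that number differ from one level of theory to another?

Two new bonds have to be made, C8-C2 and O1-C5, while C8-S9 drops to a single bond and C2-C5 drops to a single bond. In `C/[CH:8]=[S+:9]/[O-:1]`, C8 carries the methyl group and a double bond to S9; S9 holds the positive formal charge and is joined to O1, which holds the negative one. In `CO[CH:2]=[CH2:5]`, C2 carries the methoxy group and C5 is the methylene end. C8 is joined to C2 and O1 to C5, so a ring closes: `CO[C@H:2]1[CH2:5][O:1][S:9][C@@H:8]1C` has five ring atoms, namely C2, C8, S9, O1 and C5. The transition state is exo, and its reacting atoms form a ring of five atoms.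

This saddle point and the minima on both sides were optimised at B3LYP-D3(BJ)/def2-SVP; B3LYP/def2-SVP and B3LYP-D3(BJ)/def2-TZVP are single points on those geometries. What does leaving the geometry's own level do to the barrier, and how high is the barrier at each level? For the energies, the level is B3LYP-D3(BJ)/def2-SVP in the gas phase and the energies are given in electronic energy, unless something else is named; a barrier is counted from the separated molecules.

Take the change of functional first, with the basis set kept: set against B3LYP-D3(BJ)/def2-SVP, B3LYP/def2-SVP//B3LYP-D3(BJ)/def2-SVP raises the barrier, counted from the separated molecules, by 7.5 kcal/mol, both in electronic energy in the gas phase. Next comes the change of basis set, with the functional kept: set against B3LYP-D3(BJ)/def2-SVP, B3LYP-D3(BJ)/def2-TZVP//B3LYP-D3(BJ)/def2-SVP raises the barrier, counted from the separated molecules, by 8.5 kcal/mol, both in electronic energy in the gas phase. As for the heights themselves, the barrier in electronic energy above the separated molecules in the gas phase, always with the saddle point and the minima on both sides as optimised at B3LYP-D3(BJ)/def2-SVP, comes to 15.4 kcal/mol at B3LYP-D3(BJ)/def2-SVP, 22.9 kcal/mol at B3LYP/def2-SVP and 23.8 kcal/mol at B3LYP-D3(BJ)/def2-TZVP.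

Now the reaction energy of the same step, from the two starting molecules to the ring. The geometry's own level has a reaction energy of -38.3 kcal/mol in electronic energy between the separate, relaxed molecules of the two sides at B3LYP-D3(BJ)/def2-SVP in the gas phase. The single points give a reaction energy of -31.0 kcal/mol in electronic energy between the separate, relaxed molecules of the two sides at B3LYP/def2-SVP//B3LYP-D3(BJ)/def2-SVP in the gas phase and a reaction energy of -20.9 kcal/mol in electronic energy between the separate, relaxed molecules of the two sides at B3LYP-D3(BJ)/def2-TZVP//B3LYP-D3(BJ)/def2-SVP in the gas phase.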